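`C[C:7]#[N+:1][CH2-:3].c1cncc([C:4]#[CH:2])c1>>C[C:7]1=[N:1][CH2:3][C:4](c2cccnc2)=[CH:2]1`

`C[C:7]#[N+:1][CH2-:3].CS[C:4]#[CH:2]>>CS[C:4]1=[CH:2][C:7](C)=[N:1][CH2:3]1`

Taken from left to right as drawn, each of the two reactions is a 1,3-dipolar cycloaddition of a nitrile ylide to an alkyne.

The 3-pyridyl member and the methylthio member start from the same nitrile ylide: a chain of C7, N1 and C3, with a methyl group on C7, a plus charge on N1 and a minus charge on the methylene end C3. Its partner on each left-hand side is a terminal alkyne, with hydrogen on C2 and the varied group on C4. Each right-hand side is one neutral five-membered ring. In ring order its atoms are C7, N1, C3, C4 and C2. Two bonds form in both members, C7-C2 and C3-C4, and no bond breaks as drawn. C2-C4 is a triple bond on the left and a double bond on the right, and the triple bond between C7 and N1 is likewise drawn as a double bond on the right. The formal charges on N1 and C3 are gone. The one group that changes is the one on C4: the 3-pyridyl group, joined through a ring carbon, in the 3-pyridyl member, and the methylthio group, joined through sulfur, in the methylthio member. On both sides that group stands directly on C4, an atom whose bonds change, and on the right C4 is the ring atom bonded to C3 and C2.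

The four numbers rest on the structures optimised at B3LYP-D3(BJ)/def2-SVP; reaction energies are ranked with their signs, the more negative being the lower, and not ranked at 1.0 kcal/mol or less apart; gas phase and electronic energy are common to the four reaction energies; either member's reaction energy is a difference between the separate, relaxed molecules of the two sides: right-hand side less left-hand side.

The 3-pyridyl member has a reaction energy of -87.8 kcal/mol at B3LYP/def2-SVP, the methylthio member one of -90.8 kcal/mol, so that the methylthio member lies 3.0 kcal/mol lower.

The reaction energies at B3LYP-D3(BJ)/def2-SVP are -94.5 kcal/mol (the 3-pyridyl member) and -97.4 kcal/mol (the methylthio member); the methylthio member's reaction energy is the lower of the two, by 2.9 kcal/mol.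

The methylthio member's reaction energy less the 3-pyridyl member's equals the energy of an exchange on paper, in which the methylthio member's reaction runs forwards and the 3-pyridyl member's backwards.

The shifts from B3LYP/def2-SVP to B3LYP-D3(BJ)/def2-SVP are -6.7 kcal/mol (the 3-pyridyl member) and -6.6 kcal/mol (the methylthio member); with its sign, the difference is -3.0 kcal/mol before and -2.9 kcal/mol after the change, 0.1 kcal/mol apart.

For this class the count runs over 330 pairs, which draw on 305 reactions: the median sizes are 7.0 kcal/mol for the shift of a reaction energy and 0.7 kcal/mol for the change of a difference; in eight pairs out of ten the change stays at 1.4 kcal/mol or less; a lower member can be named at B3LYP/def2-SVP in 218 pairs: at B3LYP-D3(BJ)/def2-SVP the same member is lower in 161, the other in 1, and the call is too close in 56; the pairs counted for the class include this pair.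

For one more pair from the class, the difference at B3LYP-D3(BJ)/def2-SVP can be put equal to the one at B3LYP/def2-SVP, a rule that is off by 1.4 kcal/mol or less eight times out of ten; of the 218 ranked pairs the ranking survives in 161; one reaction energy alone shifts by 7.0 kcal/mol in the median, at least double the 0.7 kcal/mol of a difference; agreement between the two settings is counted; the accuracy of either level is a separate matter.

The rule, applied to this pair, misses by 0.1 kcal/mol, within the 1.4 kcal/mol allowed; and the methylthio member keeps the lower reaction energy from B3LYP/def2-SVP to B3LYP-D3(BJ)/def2-SVP.

How often such an estimate holds was counted on some computed cases of the class; for further cases it may hold less often.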